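Question: which bonds have to be made and broken in `[CH:2]#[N+:8][S-:1].CO[C@H](C)[CH:3]=[O:6]>>CO[C@H](C)[C@@H:3]1[CH:2]=[N:8][S:1][O:6]1`, and what does each molecule bring to them?

C2-C3 and S1-O6 are the two bonds to be made, and no bond between two atoms is lost entirely. As drawn, from left to right, this step is a 1,3-dipolar cycloaddition of a nitrile sulfide to a carbonyl group. This way round is one of two ways in which these two partners could add; calculation alone does not settle which way such partners take in an experiment.

The left side holds two molecules. The nitrile sulfide is a chain of three atoms: C2, which bears one hydrogen, is triple-bonded to N8, and N8 is bonded to S1; N8 carries the formal positive charge and S1 the formal negative one. The partner is an aldehyde: C3 bears one hydrogen and is double-bonded to O6, and its third substituent is a stereocentre carrying a methoxy group, a methyl group and a hydrogen. On the right stands one neutral molecule with a five-membered ring of C3, C2, N8, S1 and O6. C2-N8 is a double bond there, and C3-O6 drops to a single bond. C3 is now a stereocentre itself.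

Only the level of the energy changes: the geometries are those of B3LYP-D3(BJ)/def2-SVP; each reaction energy is taken between the separate, relaxed molecules of the two sides; electronic energies in the gas phase are used throughout. From B3LYP-D3(BJ)/def2-SVP to B3LYP-D3(BJ)/def2-TZVP this step's reaction energy goes from -19.9 kcal/mol to -21.2 kcal/mol; the shift is -1.3 kcal/mol. For this class (63 counted steps), the shift has its median at +2.9 kcal/mol; +2.2 kcal/mol to +3.5 kcal/mol holds eight of ten; this step is not among those counted; it lies under that span. Given a further step of the class, add 2.9 kcal/mol to its reaction energy at B3LYP-D3(BJ)/def2-SVP to estimate the one at B3LYP-D3(BJ)/def2-TZVP, give or take 0.7 kcal/mol, that span's farthest reach from its median; it is the shift's spread that the margin measures: how near either level comes to the true value is another matter. For this step the rule yields -19.9 kcal/mol plus 2.9 kcal/mol, that is -17.0 kcal/mol; the value computed at B3LYP-D3(BJ)/def2-TZVP is -21.2 kcal/mol, 4.2 kcal/mol away, outside the margin. B3LYP-D3(BJ)/def2-TZVP puts this step's reaction energy too high: on the same geometries ωB97M-V/def2-TZVP gives -30.0 kcal/mol.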